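`Clc1ccccc1[C:8]#[N+:4][O-:3].CO[C:9]#[C:1]C`

Put methoxy in place of bromo on C9: which of the two new bonds at the transition state responds, and does that go along with the barrier?

Write both reactions down. The methoxy one is `Clc1ccccc1[C:8]#[N+:4][O-:3].CO[C:9]#[C:1]C>>CO[c:9]1[o:3][n:4][c:8](-c2ccccc2Cl)[c:1]1C`, and the bromo one is `Clc1ccccc1[C:8]#[N+:4][O-:3].C[C:1]#[C:9]Br>>C[c:1]1[c:8](-c2ccccc2Cl)[n:4][o:3][c:9]1Br`. The partner `[O-:3][N+:4]#[C:8]c1ccccc1Cl` is common to both: C8 carries the chlorophenyl ring and is triple-bonded to N4, N4 bears the positive formal charge, and O3 bears the negative one. On the other partner, C1 carries a methyl group in both members, and C9 carries the group that varies, here `CC#COC` and there `CC#CBr`.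

Two bonds form in each reaction, C8-C1 and O3-C9, and together with N4 they close a five-membered ring of O3, N4, C8, C1 and C9. Drawn, C8-N4 and C1-C9 are triple bonds in the reactants, and both sit inside the ring in the products. So the change sits directly on an atom that gains a bond.

Open questions for these notes: how high is each barrier? Does the change show at O3-C9 alone, or at C8-C1 as well? How far has each bond come, how evenly do the two change, and where does each step end?

Before any energy, energies are given in electronic energy at ωB97M-V/def2-TZVP//B3LYP-D3(BJ)/def2-SVP in the gas phase and a barrier is counted from the separated molecules, unless something else is named. Barriers come first, and in the calculation going from the bromo member to the methoxy member lowers the barrier in electronic energy above the separated molecules at ωB97M-V/def2-TZVP//B3LYP-D3(BJ)/def2-SVP in the gas phase by 2.5 kcal/mol, from 17.3 kcal/mol to 14.8 kcal/mol.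

Now the transition states, one bond at a time. Start with O3-C9, the new bond on the very carbon that carries the varied group. The optimised structures show that O3-C9 at the transition state of the methoxy member, 2.49 Å, is longer than that bond at the transition state of the bromo member, 2.30 Å. Then C8-C1, the new bond on C1, which is the neighbour of C9 and the carrier of the methyl group. Here C8-C1 at the transition state of the bromo member, 2.27 Å, is longer than that bond at the transition state of the methoxy member, 2.23 Å.

Lengths are one measure, and bond orders are another. For those, the bond orders are of Wiberg's kind, in the IAO basis, at B3LYP-D3(BJ)/def2-SVP. How far have the two forming bonds come? Computed, the mean share of their change in bond order that the two forming bonds have made at the transition state of the bromo member, 19%, and that at the transition state of the methoxy member, 17%, are about the same. As for the place on the path, the transition state is early in both members. Looking inside the bromo member, at the transition state of the bromo member, C8-C1 and O3-C9 are about equally far along. And how evenly do the two bonds change? Here the synchronicity at the transition state of the methoxy member, 0.77, is smaller than that at the transition state of the bromo member, 0.93.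

Now the ends of the path. The drawn products are `COc1onc(-c2ccccc2Cl)c1C` for methoxy and `Cc1c(-c2ccccc2Cl)noc1Br` for bromo. For the whole step, the calculation has the reaction energy in electronic energy between the separate, relaxed molecules of the two sides at ωB97M-V/def2-TZVP//B3LYP-D3(BJ)/def2-SVP in the gas phase for the methoxy member, -92.9 kcal/mol, is lower than that for the bromo member, -84.9 kcal/mol.

Note to self, a second pair of barriers from the calculation: the barrier in electronic energy above the separated molecules at B3LYP-D3(BJ)/def2-SVP in the gas phase for the methoxy member, 10.0 kcal/mol, is lower than that for the bromo member, 13.4 kcal/mol.

Does the O3-C9 distance at the transition state go along with the barrier in this pair?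

In this pair the lower barrier in electronic energy above the separated molecules at ωB97M-V/def2-TZVP//B3LYP-D3(BJ)/def2-SVP in the gas phase goes with the longer O3-C9 distance at the transition state.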